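The diene `CO[C:2]1=[CH:3]C[CH:1]=[CH:9]1` is a five-membered ring with a methoxy group on C2. C2 is double-bonded to C3 and C9 is double-bonded to C1; a single bond joins C2 to C9, and a ring methylene links C1 to C3 on the other side. The two ends of the diene differ: C3 stands next to the carbon with the methoxy group, whereas C1 stands next to C9, which bears hydrogen. The aldehyde `FC[CH:4]=[O:8]` has a fluoromethyl group on C4, and C4 is double-bonded to O8.

Addition across C1 and C3 needs one new bond to C4 and one to O8, and the drawn structures allow two pairings. In the meta pairing C3-C4 and C1-O8 form, as in the endo meta path `CO[C:2]1=[CH:3]C[CH:1]=[CH:9]1.FC[CH:4]=[O:8]>>CO[C:2]1=[CH:9][C@H:1]2C[C@@H:3]1[C@@H:4](CF)[O:8]2`. In the para pairing C1-C4 and C3-O8 form, as in the exo para path `CO[C:2]1=[CH:3]C[CH:1]=[CH:9]1.FC[CH:4]=[O:8]>>CO[C:2]1=[CH:9][C@H:1]2C[C@@H:3]1[O:8][C@@H:4]2CF`. Each pairing comes in an endo and an exo form, which makes four paths: endo meta, exo para, exo meta and endo para. The old bonds change alike on all of them: C2-C9 rises to a double bond, while C3-C2, C9-C1 and C4-O8 each drop to a single bond. Each product is a bridged ring system in which the former ring methylene spans C1 and C3. At the transition state the reacting atoms form a ring of six atoms on every path.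

Which pairing has the lower barrier, and does endo or exo matter within a pairing? Two kinds of quantity describe the saddle points below, and for both the bond orders are of Wiberg's kind, in the IAO basis and the charges are IAO charges, at B3LYP-D3(BJ)/def2-SVP. Which of the two forming bonds has come further on each path, and how evenly do they form?

Take the endo meta path: the two forming bonds have made 43% of their change in bond order on average at the transition state of the endo meta path, and at the transition state of the endo meta path, C1-O8 is less advanced than C3-C4. The same saddle point has a synchronicity of 0.67 at the transition state of the endo meta path. The exo para path belongs to the other pairing: the two forming bonds have made 45% of their change in bond order on average at the transition state of the exo para path, and C1-C4 is further along than C3-O8 at the transition state of the exo para path. Its saddle point has a synchronicity of 0.74 at the transition state of the exo para path. The exo meta path keeps the new bonds of its endo partner: the two forming bonds have made 46% of their change in bond order on average at the transition state of the exo meta path, and at the transition state of the exo meta path, C3-C4 is further along than C1-O8. That saddle point shows a synchronicity of 0.62 at the transition state of the exo meta path. The endo para path has the new bonds of the exo para path: the two forming bonds have made 45% of their change in bond order on average at the transition state of the endo para path, and at the transition state of the endo para path, C1-C4 is further along than C3-O8. Its saddle point shows a synchronicity of 0.76 at the transition state of the endo para path. As for the place of these saddle points on their paths, the transition state is central in all four paths.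

The energies come next, and the level is ωB97M-V/def2-TZVP//B3LYP-D3(BJ)/def2-SVP in the gas phase, the energies are given in electronic energy and a barrier is counted from the separated molecules, unless something else is named. In rising order of the barrier in electronic energy above the separated molecules at ωB97M-V/def2-TZVP//B3LYP-D3(BJ)/def2-SVP in the gas phase: the endo meta path, 12.4 kcal/mol, and the exo meta path, 13.4 kcal/mol, about the same; the endo para path, 19.6 kcal/mol; the exo para path, 21.2 kcal/mol. For the two meta paths, the barrier in electronic energy above the separated molecules at ωB97M-V/def2-TZVP//B3LYP-D3(BJ)/def2-SVP in the gas phase of the endo meta path and that of the exo meta path lie 1.0 kcal/mol apart, which counts as about the same, and the endo meta path and the exo meta path lie too close to name a winner. With the endo form held and the pairing exchanged, the barrier in electronic energy above the separated molecules at ωB97M-V/def2-TZVP//B3LYP-D3(BJ)/def2-SVP in the gas phase of the endo meta path lies 7.2 kcal/mol below that of the endo para path. With both the pairing and the form exchanged, the barrier in electronic energy above the separated molecules at ωB97M-V/def2-TZVP//B3LYP-D3(BJ)/def2-SVP in the gas phase of the endo meta path lies 8.8 kcal/mol below that of the exo para path.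

Where else do the saddle points differ? Charge is one place to look. The two ends of the diene carry -0.20 e on C3 at the transition state of the endo meta path and 0.00 e on C1. In the exo form of that pairing they carry -0.19 e on C3 at the transition state of the exo meta path and 0.00 e on C1. The para pairing has -0.13 e on C1 at the transition state of the exo para path and -0.07 e on C3. Its endo form has -0.12 e on C1 at the transition state of the endo para path and -0.07 e on C3. At the oxygen the meta pairing shows -0.52 e on O8 at the transition state of the endo meta path and -0.54 e on O8 at the transition state of the exo meta path. The para pairing shows -0.50 e on O8 at the transition state of the exo para path and -0.49 e on O8 at the transition state of the endo para path.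

Does the charge on O8 go along with the barrier?

Among the four paths, in every pair that differs in both, the lower barrier in electronic energy above the separated molecules at ωB97M-V/def2-TZVP//B3LYP-D3(BJ)/def2-SVP in the gas phase goes with the more negative charge on O8 at the transition state; in two further pairs the barrier differs though that charge does not.

Now the reaction energies. Ring closure comes with a reaction energy of -16.8 kcal/mol in electronic energy between the separate, relaxed molecules of the two sides at ωB97M-V/def2-TZVP//B3LYP-D3(BJ)/def2-SVP in the gas phase on the endo meta path. Next stands a reaction energy of -15.9 kcal/mol in electronic energy between the separate, relaxed molecules of the two sides at ωB97M-V/def2-TZVP//B3LYP-D3(BJ)/def2-SVP in the gas phase on the exo meta path. The para pairing has a reaction energy of -14.5 kcal/mol in electronic energy between the separate, relaxed molecules of the two sides at ωB97M-V/def2-TZVP//B3LYP-D3(BJ)/def2-SVP in the gas phase on the exo para path. Beside it stands a reaction energy of -15.3 kcal/mol in electronic energy between the separate, relaxed molecules of the two sides at ωB97M-V/def2-TZVP//B3LYP-D3(BJ)/def2-SVP in the gas phase on the endo para path.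

Does the reaction energy go along with the barrier here?

Among the four paths, in every pair that differs in both, the lower barrier in electronic energy above the separated molecules at ωB97M-V/def2-TZVP//B3LYP-D3(BJ)/def2-SVP in the gas phase goes with the lower reaction energy between the separate, relaxed molecules of the two sides; in two further pairs the barrier differs though the reaction energy does not.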